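`c1cc(/[CH:7]=[CH:6]/[CH2:9][O:5][CH:4]=[CH2:1])ccn1`

I start with the bonds. C1-C7 forms. O5-C9 breaks. Those are the one bond made and the one bond lost in `c1cc(/[CH:7]=[CH:6]/[CH2:9][O:5][CH:4]=[CH2:1])ccn1>>c1cc([C@@H:7]([CH2:1][CH:4]=[O:5])[CH:6]=[CH2:9])ccn1`.

Now the bonds around them. C4-O5 rises to a double bond, which gives the aldehyde of `[CH2:9]=[CH:6][C@H:7]([CH2:1][CH:4]=[O:5])c1ccncc1`. C9-C6 rises to a double bond, and that is the new vinyl group. C1-C4 drops to a single bond. C6-C7 drops to a single bond. I walk round: C1, C4, O5, C9, C6, C7, then C1 again. At the saddle point the reacting atoms form a ring of six, and its shape is a chair. The pyridyl ring stands on C7, the carbon that takes the new bond, and C7 becomes a stereocentre in the product.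

The saddle point and the minima on both sides were optimised at B3LYP-D3(BJ)/def2-SVP in the gas phase. Every other level is a single point on those structures. A word on bookkeeping: what follows is electronic energy at B3LYP-D3(BJ)/def2-SVP in the gas phase wherever nothing else is named, with each barrier counted from the reactant at its lowest located minimum.

What is open? How high is the barrier at the level of the geometries? What does each of the four other levels do to it? Does the reaction energy differ among them too?

I take the shifts in turn, beginning with the other basis set under the same functional. In the calculation, going from B3LYP-D3(BJ)/def2-SVP to B3LYP-D3(BJ)/6-31G(d)//B3LYP-D3(BJ)/def2-SVP, in electronic energy in the gas phase, lowers the barrier, counted from the reactant at its lowest located minimum, by 2.3 kcal/mol. Next level: going from B3LYP-D3(BJ)/def2-SVP to PBE0-D3(BJ)/def2-TZVP//B3LYP-D3(BJ)/def2-SVP, in electronic energy in the gas phase, raises the barrier, counted from the reactant at its lowest located minimum, by 1.5 kcal/mol. Then comes the third: going from B3LYP-D3(BJ)/def2-SVP to M06-2X/6-311+G(d,p)//B3LYP-D3(BJ)/def2-SVP, in electronic energy in the gas phase, raises the barrier, counted from the reactant at its lowest located minimum, by 5.4 kcal/mol. For the fourth, going from B3LYP-D3(BJ)/def2-SVP to ωB97X-D/6-311+G(d,p)//B3LYP-D3(BJ)/def2-SVP, in electronic energy in the gas phase, raises the barrier, counted from the reactant at its lowest located minimum, by 4.2 kcal/mol.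

Now the barriers themselves. The optimisation level yields a barrier in electronic energy above the reactant at its lowest located minimum at B3LYP-D3(BJ)/def2-SVP in the gas phase that comes to 28.8 kcal/mol. With the other basis set I get a barrier in electronic energy above the reactant at its lowest located minimum at B3LYP-D3(BJ)/6-31G(d)//B3LYP-D3(BJ)/def2-SVP in the gas phase that comes to 26.4 kcal/mol. The next single point has a barrier in electronic energy above the reactant at its lowest located minimum at PBE0-D3(BJ)/def2-TZVP//B3LYP-D3(BJ)/def2-SVP in the gas phase that comes to 30.2 kcal/mol. After it stands a barrier in electronic energy above the reactant at its lowest located minimum at M06-2X/6-311+G(d,p)//B3LYP-D3(BJ)/def2-SVP in the gas phase that comes to 34.2 kcal/mol. The remaining one shows a barrier in electronic energy above the reactant at its lowest located minimum at ωB97X-D/6-311+G(d,p)//B3LYP-D3(BJ)/def2-SVP in the gas phase that comes to 33.0 kcal/mol.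

The reaction energies come in the same order of levels. The step has a reaction energy of -12.0 kcal/mol in electronic energy between the separate, relaxed molecules of the two sides at B3LYP-D3(BJ)/def2-SVP in the gas phase. Beside it stands a reaction energy of -13.0 kcal/mol in electronic energy between the separate, relaxed molecules of the two sides at B3LYP-D3(BJ)/6-31G(d)//B3LYP-D3(BJ)/def2-SVP in the gas phase. Then I find a reaction energy of -12.4 kcal/mol in electronic energy between the separate, relaxed molecules of the two sides at PBE0-D3(BJ)/def2-TZVP//B3LYP-D3(BJ)/def2-SVP in the gas phase. The computed value that comes next is a reaction energy of -13.2 kcal/mol in electronic energy between the separate, relaxed molecules of the two sides at M06-2X/6-311+G(d,p)//B3LYP-D3(BJ)/def2-SVP in the gas phase. I close with a reaction energy of -15.8 kcal/mol in electronic energy between the separate, relaxed molecules of the two sides at ωB97X-D/6-311+G(d,p)//B3LYP-D3(BJ)/def2-SVP in the gas phase.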